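Which bonds change in the step `[CH:5](=[CH:4]\c1nc2ccccc2cc1)/C(=O)N1CCCCC1.C1[CH:8]=[CH:7][CH:1]=[CH:9]1.c1c(NC(=S)NC2CCCCC2)cc(C(F)(F)F)cc1C(F)(F)F>>[C@@H:8]12C[C@@H:9]([CH:1]=[CH:7]1)[C@H:5]([C@@H:4]2c1nc2ccccc2cc1)C(=O)N1CCCCC1.C1C(CCCC1)NC(=S)Nc1cc(C(F)(F)F)cc(C(F)(F)F)c1`, how long are the new ones at the transition state, and how high does the barrier lie?

In the substrate, C4 and C5 are joined by the alkene. C4 carries the quinoline ring, attached through the carbon next to the ring nitrogen, and C5 carries the carbonyl group of the piperidine amide. The cyclopentadiene has its double bonds at C8-C7 and C1-C9, joined through C7-C1, and a methylene group links C8 and C9. The aryl cyclohexyl thiourea bears two trifluoromethyl groups on its aryl ring and stands unchanged on both sides of the reaction. C4-C8 and C5-C9 form as new bonds. C5-C4, C8-C7 and C1-C9 each drop to a single bond, and C7-C1 turns into a double bond. This is a Diels-Alder reaction of an unsaturated carbonyl compound with a thiourea beside it.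

The forecaster had the structures, the changing bonds, the method and the questions, and no number. The forecaster reasoned that the two nitrogen-hydrogen groups of the thiourea should hold onto a basic site of the substrate and draw electron density from the alkene. The forecaster judged the amide a weak acceptor because its nitrogen lone pair feeds the carbonyl group. It expected the quinoline ring to be the better electron sink, especially with its ring nitrogen held by the thiourea. Negative charge should spread from C4 onto that ring, which would make C5 the more electrophilic end. The forecaster concluded that the diene should attack C5 first, so C5-C9 should be the short bond and C4-C8 the long one at the transition state. The forecaster argued that cyclopentadiene is very reactive but that this alkene would be only a moderately activated dienophile. It reasoned that binding to the thiourea should lower the barrier somewhat. Behind both geometries and energies stands the neural network potential OrbMol v2. The potential approximates ωB97M-V/def2-TZVPD. Energies and geometries both include a correction from a small network taught on similar steps at the potential's target DFT level.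

The transition state shows 2.18 Å for C4-C8 and 2.24 Å for C5-C9 in the transition structure. The forecast of 2.50 Å for C4-C8 lay 0.32 Å too long. The guess of 2.10 Å for C5-C9 lay 0.14 Å too short. Beside these stand C4-C8 at 1.57 Å at the path's end and C5-C9 at 1.57 Å at the path's end.

The bond orders are of Wiberg's kind, from GFN2-xTB. The new bonds show a C4-C8 bond order of 0.32 at the saddle point and a C5-C9 bond order of 0.29. The alkene bond shows a C5-C4 bond order of 1.43. The diene carbons have a C8-C7 bond order of 1.46, a C7-C1 bond order of 1.40 and a C1-C9 bond order of 1.47.

The measure is gas-phase electronic energy, from the reactant-side minimum; at the start of the path the molecules form one complex. The computation yields a barrier that comes to 16.4 kcal/mol. On the height of the step, the blind guess of 17.0 kcal/mol for the barrier was 0.6 kcal/mol too high. For the whole step the computation returns a -23.5 kcal/mol reaction energy from the first minimum to the last, with the products still together as one complex. The start is one located arrangement of the partners, in one conformer, which need not be the lowest. Not drawn is a hydrogen bond at all three points, from a hydrogen on nitrogen of the aryl cyclohexyl thiourea to a carbonyl oxygen. The carbonyl group on the alkene lies under the diene (endo), and the other approach is not told here.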